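Notes to self on this ring closure. Start with `C[CH:8]=[N+:1]=[N-:6]`: C8 carries a methyl group and one hydrogen and is double-bonded to the central N1, and N1 is double-bonded to the terminal N6. N1 is drawn with a formal plus charge, N6 with a formal minus charge. N6 is bonded to N1 alone.

The partner is `COC(=O)[C:4]#[C:7]C(F)(F)F`. C4 and C7 are the two alkyne carbons, joined by a triple bond. C4 carries the methyl ester group through its carbonyl carbon, and C7 carries the trifluoromethyl group. Neither alkyne carbon has a hydrogen.

The product as drawn is `COC(=O)[C:4]1=[C:7](C(F)(F)F)[N:6]=[N:1][C@@H:8]1C`. Walk round its ring: C4, C7, N6, N1, C8, and back to C4. That is a five-membered ring of three carbons and two nitrogens. The ester group is still on C4, the trifluoromethyl group on C7, and the methyl group and hydrogen on C8, which is now a stereocentre. The product carries no formal charges.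

So the two ends of the diazo chain are what link to the alkyne: C8 goes to the ester-bearing C4, and N6 goes to the trifluoromethyl-bearing C7. Two bonds form, C8-C4 and N6-C7, in the same step. C8-N1 drops to a single bond. N1-N6 is drawn double on both sides. At the saddle point the reacting atoms C8, N1, N6, C7 and C4 form a ring of five atoms.

How high is the barrier to it?

Each number in a solvent rests on single points at the gas-phase geometries, in electronic energy at B3LYP-D3(BJ)/def2-SVP, and is set against the gas phase; the barrier is counted from the complex of the two partners; up to 0.5 kcal/mol counts as about the same. The calculation finds a barrier of 9.0 kcal/mol in the gas phase. In the conductor-like model acetonitrile lowers the barrier by 1.2 kcal/mol and toluene lowers it by 0.6 kcal/mol. In SMD acetonitrile lowers the barrier by 1.2 kcal/mol and toluene lowers it by 0.4 kcal/mol: the second counts as about the same as in the gas phase. For each solvent the two continuum models, the conductor-like one and SMD, give barriers within 0.5 kcal/mol of each other. Charges are IAO charges. The labelled atoms are the three atoms of the diazo chain, C8, N1 and N6, and the two alkyne carbons, C4 and C7: C8-C4 and N6-C7 form, C8-N1 drops to a single bond, and C4-C7 goes from a triple bond to a double bond as drawn. At the transition state the labelled atoms bear 0.17 e less charge, signs aside, than at the reactant end of the path. Of every 100 steps computed alike whose labelled atoms bear over 0.10 e less charge, signs aside, at the transition state, acetonitrile in the conductor-like model lowers the barrier in 31, leaves it about the same in 38 and raises it in 31: this step is one of the 31 with the lower barrier; in SMD acetonitrile lowers this step's barrier.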